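`CC[C:6]1=[CH:9][C@@H:5]2CC[C@H:8]1[C:3]2=[O:2]`

An ethyl group stands on C6, one end of the sole carbon-carbon double bond of the bicyclic ketone in `CC[C:6]1=[CH:9][C@@H:5]2CC[C@H:8]1[C:3]2=[O:2]>>CC[C:6]1=[CH:8]CC[CH:5]=[CH:9]1.[C-:3]#[O+:2]`. The other end of that double bond, C9, bears one hydrogen and is bonded to C5. Besides C9 and the ethyl group, C6 is bonded to C8. C5 and C8 are the two bridgeheads, each with one hydrogen, and three bridges link them: one through C9 and C6, one through two methylene carbons, and one through the carbonyl carbon C3 alone. C3 carries O2 and has a bond to neither C6 nor C9. C8 is thus the bridgehead next to the carbon with the ethyl group, and C5 is the bridgehead next to the unsubstituted end of the double bond.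

Comparing the two sides of the arrow, the six-membered carbon ring of the ketone survives, and C3 and O2 leave as carbon monoxide. C5-C3 and C8-C3 both break, and no bond marked as new appears in their place. Within the ring, C9-C6 drops to a single bond, while C5-C9 and C6-C8 each rise to a double bond. Each hydrogen stays on its carbon. The product is the diene `CC[C:6]1=[CH:8]CC[CH:5]=[CH:9]1`, with the ethyl group on C6, an inner carbon of the diene. How high is the saddle point for this loss of carbon monoxide?

No structure was relaxed in a solvent: each number there rests on single points at the gas-phase geometries and is set against the gas phase; energies are electronic, at B3LYP-D3(BJ)/def2-SVP, the barrier counted from the minimum at the reactant end of the path; 0.5 kcal/mol or less counts as about the same. The calculation assigns this extrusion a barrier of 34.7 kcal/mol in the gas phase. Acetonitrile raises the barrier by 1.9 kcal/mol in the conductor-like model and raises it by 2.9 kcal/mol in SMD. Toluene raises the barrier by 1.0 kcal/mol in the conductor-like model and raises it by 2.1 kcal/mol in SMD. In the conductor-like model the barrier comes out 0.9 kcal/mol higher in acetonitrile than in toluene. Charges are IAO charges. The labelled atoms are the carbonyl atoms C3 and O2, the bridgehead carbons C5 and C8, and the ring carbons C6 and C9; at them C5-C3 and C8-C3 break, C5-C9 and C6-C8 rise to double bonds, C9-C6 drops to a single bond, and C3-O2, a double bond in the ketone, is drawn as the triple bond of carbon monoxide. At the transition state the labelled atoms bear 0.43 e less charge, signs aside, than at the reactant end of the path. In every 100 steps computed alike whose labelled atoms bear over 0.10 e less charge, signs aside, at the transition state, acetonitrile in the conductor-like model lowers the barrier in 31, raises it in 33 and leaves it about the same in 36: this step belongs to the 33 with the higher barrier; in SMD acetonitrile raises this step's barrier.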